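What happens to the atoms of this bicyclic adduct when it gives up carbon dioxide, and how high is its barrier?

Start with the groups in the drawing: `CC(C)[C@@H]1[C@@H]([N+](=O)[O-])[C@H:9]2[CH:1]=[CH:6][C@@H:7]1[C:3](=O)[O:5]2>>O=[C:3]=[O:5].CC(C)[C@@H]1[C@@H]([N+](=O)[O-])[CH:9]=[CH:1][CH:6]=[CH:7]1`. The step drawn here, read from left to right, is a retro-Diels-Alder loss of carbon dioxide from the bicyclic adduct of a 2-pyrone and an alkene.

The two bridgehead carbons are C7 and C9, and each bears one hydrogen. C7 carries the carbonyl carbon C3, and C9 carries the ester oxygen O5. C3 and O5 are bonded to each other, and C3 also holds its carbonyl oxygen, so these two atoms form an ester bridge between the bridgeheads. A second bridge is the alkene: C1 stands on C9, C6 stands on C7, and C1 and C6 share a double bond and bear one hydrogen each. The third bridge consists of two saturated carbons without labels. The one bonded to C9 bears the nitro group, the one bonded to C7 bears the isopropyl group, and each of them also bears one hydrogen. Apart from the ester bridge, the skeleton is a six-membered carbon ring.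

Two bonds break in this step: C7-C3 and C9-O5. They are the two links between the ester bridge and the bridgeheads. O5-C3 rises to a double bond, and C3 now bears two double bonds to oxygen, as the carbon of carbon dioxide. In the carbon ring, C1-C9 rises to a double bond, C7-C6 rises to a double bond, and C6-C1 drops to a single bond. The new molecule is a cyclohexadiene, with the nitro and isopropyl groups on its two neighbouring saturated carbons.

In this class one molecule passes through the saddle point; level, geometries and harmonic frequencies: B3LYP-D3(BJ)/def2-SVP, gas phase; both barriers count from the reactant at its lowest located minimum. Vibrations keep half a quantum each even at absolute zero: the zero-point energy; its change on the way to the saddle point goes into the barrier. In electronic energy 32.3 kcal/mol, with zero-point energy 29.7 kcal/mol: this reaction's correction comes to -2.6 kcal/mol. Over 59 counted reactions of the class: a median of -2.7 kcal/mol, -2.8 kcal/mol to -2.5 kcal/mol for four in five. Taking 2.7 kcal/mol off the electronic barrier of each of these reactions gave the one with zero-point energy to within 0.2 kcal/mol in at least four cases in five: the margin to keep. Here: 29.6 kcal/mol with the median correction, 29.7 kcal/mol by the calculation: 0.1 kcal/mol apart, inside the margin. With the geometries unchanged, a better level, ωB97M-V/def2-TZVP, gives this step an electronic barrier of 39.3 kcal/mol.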